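The reaction `ClC(Cl)(Cl)[C:6]([O:4][C@@H:1](Cc1ccccc1)[CH:3]=[CH2:7])=[NH:5]>>ClC(Cl)(Cl)[C:6](=[O:4])[NH:5][CH2:7]/[CH:3]=[CH:1]/Cc1ccccc1` requires that N5-C7 be made and O4-C1 be broken. The step drawn here, read from left to right, is a [3,3]-sigmatropic rearrangement of an allylic imidate to an amide (the Overman type). The reactant is an allylic imidate in which C6 is the imidate carbon: it bears a trichloromethyl group, a double bond to N5 and a single bond to O4. N5 carries one hydrogen. O4 links C6 to C1, a stereocentre that bears one hydrogen, a benzyl group and C3. C3 carries one hydrogen and is double-bonded to C7, a methylene end. The atoms N5, C6, O4, C1, C3 and C7 make up an open chain of six atoms, and N5 and C7 are its two ends. The product is an amide with a trichloromethyl group on its carbonyl carbon, C6. Its nitrogen, N5, bears one hydrogen and the new bond N5-C7, which ties it to a methylene group. O4 has lost its link to C1 and is now the carbonyl oxygen: C6-O4 rises to a double bond, and N5-C6 drops to a single bond. At the other end of the chain, C3-C7 drops to a single bond and C1-C3 rises to a double bond, with C7 and the benzyl group drawn trans across it. C1 is no stereocentre in the product: it carries one hydrogen, the benzyl group and the double bond to C3. The geometries come from B3LYP-D3(BJ)/def2-SVP and stay the same at both levels; a reaction energy is the difference between the reactant and the product, each at its lowest located minimum; the energies are electronic, in the gas phase. The reaction energy of this step is -19.5 kcal/mol at B3LYP-D3(BJ)/def2-SVP, -17.8 kcal/mol at B3LYP-D3(BJ)/def2-TZVP: the reaction energy shifts by +1.7 kcal/mol. Within the class, over 279 counted steps, the median shift is +1.6 kcal/mol and eight of ten fall between +0.6 kcal/mol and +2.5 kcal/mol; this step is among those counted and lies inside that span. With a further step of this class in hand, the reaction energy at B3LYP-D3(BJ)/def2-TZVP is estimated as the one at B3LYP-D3(BJ)/def2-SVP plus 1.6 kcal/mol, with a margin of 1.0 kcal/mol, that span's farthest reach from its median; that margin is on the change of level alone. On this step: -19.5 kcal/mol plus 1.6 kcal/mol gives -17.9 kcal/mol; at B3LYP-D3(BJ)/def2-TZVP the calculation gives -17.8 kcal/mol; the two values lie 0.1 kcal/mol apart, inside the margin.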